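Let us start at the reactant end, with both partners still as drawn. On the left of the board we have `COC(=O)[C:9](C#N)=[N+:3]=[N-:5]`. Carbon C9 carries a methyl ester group and a cyano group, and it is double-bonded to N3, which bears the formal positive charge. N3 is in turn double-bonded to the terminal nitrogen N5, which bears the formal negative charge. On the right we have `O=[N+]([O-])[CH:4]=[CH2:7]`, where C4 is the carbon that holds the nitro group and C7 is the methylene end of the double bond.

Now we draw the product, `COC(=O)[C@:9]1(C#N)[N:3]=[N:5][C@H:4]([N+](=O)[O-])[CH2:7]1`. It contains a five-membered ring made of C9, N3, N5, C4 and C7. Reading the two drawings against each other, C9-C7 forms and N5-C4 forms. Inside the old alkene, C7-C4 drops to a single bond. On the other partner, C9-N3 drops to a single bond. N3 and N5 are drawn with a double bond on both sides of the arrow, and the formal charges on them are gone in the product. C9 and C4 both end up as stereocentres. At the transition state the reacting atoms form a ring of five atoms, with the ester carbonyl group in the s-trans arrangement relative to the reacting C9-N3 double bond beside it.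

What do we want to know as we walk along? How far apart do the two pairs of ends stand near the start of the stretch in which the bonds change? Where along that stretch does the transition state lie? How high is the top? And where does each of the two new bonds reach the midpoint of its change?

We need two conventions on the board. For the energies: what follows is electronic energy at B3LYP-D3(BJ)/def2-SVP in the gas phase wherever nothing else is named, with each barrier counted from the complex of the two partners. For the bonding: the bond orders are of Wiberg's kind, in the IAO basis.

We look at the two gaps that have to close, from the substituted carbon to the methylene end and from the terminal nitrogen to the nitro-bearing carbon. 3% into the stretch of the path in which the bonds change, the electronic energy at B3LYP-D3(BJ)/def2-SVP in the gas phase stands at 9.7 kcal/mol above the complex of the two partners; C9-C7 is 2.59 Å long (bond order 0.07), N5-C4 is 2.65 Å long (0.04).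

Next we ask where the top is. According to the calculation, the transition state comes at 43% of the stretch of the path in which the bonds change, and judged by how far the bond changes have come, the transition state is early.

Just past that place we look again at the same two contacts, at their lengths and their bond orders. 49% into the stretch of the path in which the bonds change, the electronic energy at B3LYP-D3(BJ)/def2-SVP in the gas phase stands at 20.4 kcal/mol above the complex of the two partners; C9-C7 is 2.02 Å long (bond order 0.53), N5-C4 is 2.19 Å long (0.39).

Do the changes come in separate episodes or in a single sweep? In the computed path, along the path the bonds change in one stage.

For the midpoints of the two new bonds, we take each in turn. For the carbon-carbon contact, C9-C7 reaches half of its change at 46% of the stretch of the path in which the bonds change. For the nitrogen-carbon contact, N5-C4 reaches half of its change at 58% of that stretch.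

That leaves the height of the top, which we write in the corner of the board. The path's own level yields a barrier of 21.1 kcal/mol in electronic energy above the complex of the two partners at B3LYP-D3(BJ)/def2-SVP in the gas phase. On the same geometries the second level yields a barrier of 23.6 kcal/mol in electronic energy above the complex of the two partners at ωB97M-V/def2-TZVP//B3LYP-D3(BJ)/def2-SVP in the gas phase.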